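Let us start at the reactant end of the path, with the two molecules as they are drawn on the board: `CC(=O)[N-:3]/[N+:6](C)=[N:2]/C.c1cc([C:4]#[CH:7])co1>>CC(=O)[N:3]1[N:6](C)[N:2](C)[CH:7]=[C:4]1c1ccoc1`. We take the left side slowly. In `C/[N:2]=[N+:6](\C)[N-:3]C(C)=O` we have a chain of three nitrogens. N3 carries the acetyl group, N6 in the middle of the chain carries a methyl group, and N2 carries another methyl group. N2 and N6 are joined by a double bond. The partner, `[CH:7]#[C:4]c1ccoc1`, is an alkyne: C4 carries the furan ring, and C7 is the terminal carbon with its hydrogen.

The step drawn here, read from left to right, is a 1,3-dipolar cycloaddition of an azimine to an alkyne.

Now the right side. The drawn product holds a five-membered ring with three nitrogens and two carbons. Going round it, N3 is bonded to N6, N6 to N2, N2 to C7, C7 to C4, and C4 back to N3. The acetyl group is still on N3, and the furan ring is still on C4. Two bonds form: N2-C7 is a new bond, and N3-C4 is a new bond. N2-N6 drops to a single bond. C7-C4 is drawn triple on the left and double on the right.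

Those are the four bonds we follow. Two conventions go on the board here: bond orders are Wiberg bond orders in the IAO basis, and barriers are counted from the complex of the two partners; unless something else is named they are given in electronic energy, in the gas phase, at B3LYP-D3(BJ)/def2-SVP.

Where does the transition state lie? The transition state lies at 34% of the stretch of the path in which the bonds change. Judged by how far the bond changes have come, the transition state is early.

Which of the two new bonds has come further at that place? N2-C7 is further along than N3-C4 at the transition state.

We put our eyes on the atoms N2, C7, N3 and C4: 34% into the stretch of the path in which the bonds change, the electronic energy at B3LYP-D3(BJ)/def2-SVP in the gas phase stands at 17.8 kcal/mol above the complex of the two partners; N2-C7 is 1.96 Å long (bond order 0.43), N3-C4 is 2.44 Å long (0.19).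

How high is the barrier? The climb comes out as a barrier of 17.8 kcal/mol in electronic energy above the complex of the two partners at B3LYP-D3(BJ)/def2-SVP in the gas phase. Beside it stands a barrier of 23.3 kcal/mol in electronic energy above the complex of the two partners at ωB97M-V/def2-TZVP//B3LYP-D3(BJ)/def2-SVP in the gas phase.

Now we take the two new bonds along the path as a whole. Do they change together, or one after the other? Along the path N2-C7 changes before N3-C4. We can mark both on the board: N2-C7 is half changed at 41% of the stretch of the path in which the bonds change, and N3-C4 is half changed at 67% of that stretch.

We go on along the path and look again at the atoms of N2-C7 and N3-C4: 100% into the stretch of the path in which the bonds change, the electronic energy at B3LYP-D3(BJ)/def2-SVP in the gas phase stands at 30.0 kcal/mol below the complex of the two partners; N2-C7 is 1.39 Å long (bond order 1.13), N3-C4 is 1.59 Å long (0.90).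

At 100% of that stretch the path is not yet at its end: the energy there lies 16.1 kcal/mol above the minimum at the product end of the path. For the step as a whole the calculation gives a reaction energy of -46.1 kcal/mol in electronic energy between the minima at the two ends of the path at B3LYP-D3(BJ)/def2-SVP in the gas phase.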